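Let us put the step on the board: `COC[CH2:5][OH:1].Clc1cccc([N:6]=[CH2:2])c1>>COC[CH:5]=[O:1].Clc1cccc([NH:6][CH3:2])c1`. In the first molecule C5 carries O1 with its H1, then H5, and a methoxymethyl group. In the second molecule N6 is double-bonded to the methylene end C2 and also carries a phenyl ring with a chlorine meta to it. We can read off what must change: H5-C5 and O1-H1 break, while H5-C2 and H1-N6 form. C5-O1 rises to a double bond, and C2-N6 drops to a single bond.

The step drawn here, read from left to right, is an uncatalysed transfer of two hydrogens from an alcohol to an imine.

Before any number, we ask what one would expect from these structures. The forecaster expected a demanding climb in the gas phase, with two strong bonds to hydrogen partly broken at once. The forecaster reasoned that the methoxymethyl group would make H5 less willing to leave as a hydride. It reasoned that the aryl ring would make N6 a weaker proton acceptor. Each effect was thought to raise the barrier somewhat.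

For the overall energy, the forecaster reasoned that turning the alcohol into the aldehyde would cost energy. Saturating the methylene imine should release considerably more, and the product aniline should gain conjugation between nitrogen and ring. The forecaster concluded that the step would run downhill.

Now we fix our convention: unless something else is named, barriers are counted from the separated molecules and given in electronic energy, in the gas phase, at ωB97M-V/def2-TZVP//B3LYP-D3(BJ)/def2-SVP. The calculation gives a 28.8 kcal/mol barrier at ωB97M-V/def2-TZVP//B3LYP-D3(BJ)/def2-SVP in the gas phase, in electronic energy, above the separated molecules. The blind forecast of 35.0 kcal/mol for the barrier in electronic energy above the separated molecules at ωB97M-V/def2-TZVP//B3LYP-D3(BJ)/def2-SVP in the gas phase came out 6.2 kcal/mol too high.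

From there we walk through the other kinds of energy for this same saddle point. We start with a 26.3 kcal/mol barrier at ωB97M-V/def2-TZVP//B3LYP-D3(BJ)/def2-SVP in the gas phase, in electronic energy with zero-point energy, above the separated molecules. Enthalpy comes next, with a 25.7 kcal/mol barrier at ωB97M-V/def2-TZVP//B3LYP-D3(BJ)/def2-SVP in the gas phase, in enthalpy, above the separated molecules. Free energy brings us to a 38.4 kcal/mol barrier at ωB97M-V/def2-TZVP//B3LYP-D3(BJ)/def2-SVP in the gas phase, in free energy (harmonic, 1 atm), above the separated molecules. Treating the low modes brings us to a 39.8 kcal/mol barrier at ωB97M-V/def2-TZVP//B3LYP-D3(BJ)/def2-SVP in the gas phase, in free energy (low modes after Grimme, 1 atm), above the separated molecules.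

For dissolved molecules, the standard state of a free energy is a fixed reference concentration of each species, stated per litre, in place of a fixed gas pressure. On that footing we write down a 36.5 kcal/mol barrier at ωB97M-V/def2-TZVP//B3LYP-D3(BJ)/def2-SVP in the gas phase, in free energy (harmonic, 1 M), above the separated molecules. The low-mode treatment then gives a 37.9 kcal/mol barrier at ωB97M-V/def2-TZVP//B3LYP-D3(BJ)/def2-SVP in the gas phase, in free energy (low modes after Grimme, 1 M), above the separated molecules.

Turning to the level of theory, the barrier in electronic energy above the separated molecules in the gas phase, always with the saddle point and the minima on both sides as optimised at B3LYP-D3(BJ)/def2-SVP, comes to 17.5 kcal/mol at B3LYP-D3(BJ)/def2-SVP, 26.0 kcal/mol at B3LYP/6-31G(d), 28.8 kcal/mol at M06-2X/6-311+G(d,p), 28.9 kcal/mol at M06-2X/def2-TZVP and 28.8 kcal/mol at ωB97M-V/def2-TZVP. Set against the geometry's own level, from B3LYP-D3(BJ)/def2-SVP to B3LYP/6-31G(d)//B3LYP-D3(BJ)/def2-SVP the barrier, counted from the separated molecules, rises by 8.5 kcal/mol; both barriers are in electronic energy in the gas phase. Along the same row, from B3LYP-D3(BJ)/def2-SVP to M06-2X/6-311+G(d,p)//B3LYP-D3(BJ)/def2-SVP the barrier, counted from the separated molecules, rises by 11.3 kcal/mol; both barriers are in electronic energy in the gas phase. The last entry in that row reads the same way: from B3LYP-D3(BJ)/def2-SVP to M06-2X/def2-TZVP//B3LYP-D3(BJ)/def2-SVP the barrier, counted from the separated molecules, rises by 11.4 kcal/mol; both barriers are in electronic energy in the gas phase.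

Solvent comes last on the board. Going from the gas phase to a conductor-like polarizable continuum model of acetonitrile at B3LYP-D3(BJ)/def2-SVP, in electronic energy, raises the barrier, counted from the separated molecules, by 1.1 kcal/mol. Next, going from the gas phase to the SMD (solvation model based on density) continuum model of acetonitrile at B3LYP-D3(BJ)/def2-SVP, in electronic energy, moves the barrier, counted from the separated molecules, by 0.5 kcal/mol: the two values count as about the same. Then, going from the gas phase to a conductor-like polarizable continuum model of toluene at B3LYP-D3(BJ)/def2-SVP, in electronic energy, moves the barrier, counted from the separated molecules, by 0.6 kcal/mol: the two values count as about the same. And finally, going from the gas phase to the SMD (solvation model based on density) continuum model of toluene at B3LYP-D3(BJ)/def2-SVP, in electronic energy, moves the barrier, counted from the separated molecules, by 0.3 kcal/mol: the two values count as about the same.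

Where does the step lead? We find a reaction energy of -13.3 kcal/mol at B3LYP-D3(BJ)/def2-SVP in the gas phase, in electronic energy, between the minima at the two ends of the path. We also have a reaction energy of -12.5 kcal/mol at ωB97M-V/def2-TZVP//B3LYP-D3(BJ)/def2-SVP in the gas phase, in electronic energy, between the minima at the two ends of the path. We note a reaction energy of -7.6 kcal/mol at ωB97M-V/def2-TZVP//B3LYP-D3(BJ)/def2-SVP in the gas phase, in electronic energy, between the separate, relaxed molecules of the two sides. The blind forecast of -7.0 kcal/mol for the reaction energy in electronic energy between the separate, relaxed molecules of the two sides at ωB97M-V/def2-TZVP//B3LYP-D3(BJ)/def2-SVP in the gas phase came out 0.6 kcal/mol too high, which counts as a hit.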